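Let us start with what is drawn. The reactant `Cc1[nH]n[n:8][cH:3]1` is a five-membered ring holding three nitrogens and two carbons. One ring carbon carries a methyl group and sits next to the nitrogen that already bears a hydrogen. The other ring carbon is C3, and it carries H3. Its ring neighbour on the far side from the methyl-bearing carbon is N8, a nitrogen with nothing attached outside the ring.

Now we look at the product, `CC1=[C+:3][NH:8][N-]N1`. The former H3 stands on N8, C3 is drawn with a positive formal charge and with nothing attached outside the ring, and the middle nitrogen is drawn with a negative formal charge. The ring itself stays whole. So the step is a shift of a hydrogen between two adjacent ring atoms: C3-H3 breaks and N8-H3 forms, in the same step.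

What do we want to know from here? How high is the saddle point for this shift? What does the product with its two formal charges cost against the reactant? And how far does the answer depend on the level that we pick for the energy, when the structures stay as they were optimised?

Before any energy goes on the board we fix the convention: barriers are counted from the minimum at the reactant end of the path; unless something else is named they are given in electronic energy, in the gas phase, at B3LYP-D3(BJ)/def2-SVP.

For the step as optimised, the calculation gives a barrier of 86.5 kcal/mol in electronic energy above the minimum at the reactant end of the path at B3LYP-D3(BJ)/def2-SVP in the gas phase. Between the two ends we write a 39.4 kcal/mol reaction energy in electronic energy between the minima at the two ends of the path at B3LYP-D3(BJ)/def2-SVP in the gas phase.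

Now we keep these structures and go down the board by name, one entry after another. Next we have a barrier of 86.5 kcal/mol in electronic energy above the minimum at the reactant end of the path at B3LYP/def2-SVP//B3LYP-D3(BJ)/def2-SVP in the gas phase. For the comparison, in electronic energy in the gas phase, the change from B3LYP-D3(BJ)/def2-SVP to B3LYP/def2-SVP//B3LYP-D3(BJ)/def2-SVP moves the barrier, counted from the minimum at the reactant end of the path, by 0.1 kcal/mol, which counts as about the same.

Then the single points yield a barrier of 86.8 kcal/mol in electronic energy above the minimum at the reactant end of the path at M06-2X/def2-TZVP//B3LYP-D3(BJ)/def2-SVP in the gas phase, beside a 40.2 kcal/mol reaction energy in electronic energy between the minima at the two ends of the path at M06-2X/def2-TZVP//B3LYP-D3(BJ)/def2-SVP in the gas phase. Set side by side, in electronic energy in the gas phase, the change from B3LYP-D3(BJ)/def2-SVP to M06-2X/def2-TZVP//B3LYP-D3(BJ)/def2-SVP moves the barrier, counted from the minimum at the reactant end of the path, by 0.3 kcal/mol, which counts as about the same.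

The remaining entry puts on the board a barrier of 86.1 kcal/mol in electronic energy above the minimum at the reactant end of the path at ωB97M-V/def2-TZVP//B3LYP-D3(BJ)/def2-SVP in the gas phase, along with a 39.6 kcal/mol reaction energy in electronic energy between the minima at the two ends of the path at ωB97M-V/def2-TZVP//B3LYP-D3(BJ)/def2-SVP in the gas phase. As for the shift, in electronic energy in the gas phase, the change from B3LYP-D3(BJ)/def2-SVP to ωB97M-V/def2-TZVP//B3LYP-D3(BJ)/def2-SVP moves the barrier, counted from the minimum at the reactant end of the path, by 0.4 kcal/mol, which counts as about the same.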